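In the reactant `O=[S@:8]1[O:9][CH2:5][CH:2]=[CH:7][C@@H:3]1c1ccc(Br)cc1`, a para-bromophenyl group and one hydrogen sit on C3, which is bonded on one side to the sulfur atom S8 and on the other to the alkene carbon C7. S8 carries an exocyclic oxygen and the ring oxygen O9; O9 is bonded to the methylene carbon C5, and C5 to the alkene carbon C2. The six-membered ring runs S8, O9, C5, C2, C7, C3 and holds one carbon-carbon double bond, between C2 and C7. The step as drawn is `O=[S@:8]1[O:9][CH2:5][CH:2]=[CH:7][C@@H:3]1c1ccc(Br)cc1>>O=[S:8]=[O:9].Brc1ccc(/[CH:3]=[CH:7]/[CH:2]=[CH2:5])cc1`. As drawn, from left to right, this step is a retro-hetero-Diels-Alder loss of sulfur dioxide from a sultine to a diene. Two bonds of the ring break: C3-S8, which joins the benzylic carbon to sulfur, and C5-O9, which joins the methylene carbon to the ring oxygen. These two bonds lie on either side of O9-S8, the one link between the heteroatoms. O9-S8 rises to a double bond, and S8 departs with its exocyclic oxygen and O9 as sulfur dioxide `O=[S:8]=[O:9]`, which has no bond to carbon. In the same step C3-C7 rises to a double bond, C2-C5 rises to a double bond, and C7-C2 drops to a single bond. The four carbons C3, C7, C2 and C5 make up the open chain of the diene `[CH2:5]=[CH:2]/[CH:7]=[CH:3]/c1ccc(Br)cc1`, in which the new C3-C7 double bond is drawn trans and C5 is now a terminal methylene end. The para-bromophenyl group stays on C3, and none of its bonds stands among those that change. The stereocentres drawn at S8 and C3 of the reactant are absent from both products. Both barriers are electronic energies in the gas phase, counted from the reactant at its lowest located minimum, on geometries from B3LYP-D3(BJ)/def2-SVP. This step's barrier reads 17.7 kcal/mol at B3LYP-D3(BJ)/def2-SVP and 25.9 kcal/mol at ωB97M-V/def2-TZVP, a move by +8.2 kcal/mol. Over 78 steps of the class, computed alike, that change has a median of +5.6 kcal/mol; its middle eight tenths run from +3.5 kcal/mol to +8.1 kcal/mol: this step lies over the upper end of that span. In eight of ten or more of these steps the class's median, added to the barrier at B3LYP-D3(BJ)/def2-SVP, gave the barrier at ωB97M-V/def2-TZVP to within 2.5 kcal/mol: on a next step of the class computed alike allow for that much. For this step the sum is 23.3 kcal/mol and the barrier at ωB97M-V/def2-TZVP 25.9 kcal/mol: 2.6 kcal/mol apart, outside the allowance.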